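The pentafluorophenyl member: `[CH:9]#[N+:4][NH-:8].Fc1c(F)c(F)c([C:1]#[CH:7])c(F)c1F>>Fc1c(F)c(F)c(-[c:1]2[nH:8][n:4][cH:9][cH:7]2)c(F)c1F`

The oxazol-2-yl member: `[CH:9]#[N+:4][NH-:8].c1coc([C:1]#[CH:7])n1>>c1coc(-[c:1]2[nH:8][n:4][cH:9][cH:7]2)n1`

The pair shown is made of two reactions of a single class: each time, from left to right as drawn, a 1,3-dipolar cycloaddition of a nitrile imine to an alkyne.

One thing is swapped between the two: the group on C1. In the pentafluorophenyl member that group is a ring of six carbons with five fluorines, tied to C1 through its one carbon that bears no fluorine. In the oxazol-2-yl member it is a five-membered ring of three carbons, one oxygen and one nitrogen, tied to C1 through the carbon lying between that oxygen and that nitrogen.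

Left-hand side, both members: two separate molecules. One is the nitrile imine, a chain of C9, N4 and N8 with a triple bond C9-N4, a positive charge on N4 and a negative charge on N8. The other is the alkyne, with a triple bond C7-C1, a hydrogen on C7 and the group on C1.

Right-hand side: one molecule, with a five-membered ring of C1, N8, N4, C9 and C7 and no formal charges. Two bonds are new there, C9-C7 and N8-C1, and they close that ring. No bond is gone outright: C9-N4 and C7-C1, triple on the left, are ring bonds on the right.

The changed group sits directly on C1, an atom whose bonds change: on the left at the substituted end of the alkyne, on the right on the ring carbon between N8 and C7.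

The reaction energies compared are electronic ones, for the gas phase; two reaction energies within 1.0 kcal/mol of each other are too close to call; otherwise the more negative one is named as the lower; right-hand side less left-hand side, taken between the separate, relaxed molecules of the two sides: that is either member's reaction energy; at neither level is a structure relaxed again: reactants and products stand as optimised at B3LYP-D3(BJ)/def2-SVP.

The reaction energies at B3LYP/def2-SVP are -107.2 kcal/mol (the pentafluorophenyl member) and -111.5 kcal/mol (the oxazol-2-yl member), so that the oxazol-2-yl member lies 4.3 kcal/mol lower.

At B3LYP-D3(BJ)/def2-SVP, -112.6 kcal/mol is computed as the reaction energy of the pentafluorophenyl member, -116.2 kcal/mol as that of the oxazol-2-yl member: the oxazol-2-yl member is lower in reaction energy by 3.6 kcal/mol.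

The difference, the oxazol-2-yl member's reaction energy less the pentafluorophenyl member's, is what a formal exchange would cost or give: the oxazol-2-yl member's reaction forwards together with the pentafluorophenyl member's backwards.

The shifts from B3LYP/def2-SVP to B3LYP-D3(BJ)/def2-SVP are -5.4 kcal/mol (the pentafluorophenyl member) and -4.7 kcal/mol (the oxazol-2-yl member); the difference reads -4.3 kcal/mol at B3LYP/def2-SVP and -3.6 kcal/mol at B3LYP-D3(BJ)/def2-SVP and so changes by 0.7 kcal/mol.

The count for this class covers 190 pairs built from 199 reactions: a reaction energy shifts by 7.4 kcal/mol in the median, a difference by 0.5 kcal/mol (sizes only); eight in ten differences change by 1.1 kcal/mol at most; for the 147 pairs that can be ranked at B3LYP/def2-SVP, the ranking at B3LYP-D3(BJ)/def2-SVP is the same in 132, reversed in none and too close to call in 15; this pair is one of the pairs counted for the class.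

For one more pair from the class, take the difference at B3LYP-D3(BJ)/def2-SVP to be its value at B3LYP/def2-SVP: within 1.1 kcal/mol of that value eight times out of ten; of the 147 ranked pairs the ranking survives in 132; a difference changes by 0.5 kcal/mol in the median, a reaction energy on its own shifts by 7.4 kcal/mol: at least twice as much; whether either level is right in itself, these counts do not say.

For this pair the rule is off by 0.7 kcal/mol, a miss within the 1.1 kcal/mol that covers eight pairs in ten; the oxazol-2-yl member stays the lower member, at B3LYP/def2-SVP and at B3LYP-D3(BJ)/def2-SVP.

How often such an estimate holds was counted on some computed cases of the class; for further cases it may hold less often.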